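Start with what hangs on the reacting atoms. The diene is `CC(=O)/[CH:5]=[CH:2]/[CH:1]=[CH2:3]`: C3 is a plain methylene end, and C5 at the other end carries an acetyl group. In the oxazol-2-yl member its partner is the aldehyde `c1coc(C[CH:9]=[O:7])n1`. There C9 holds one hydrogen, the carbonyl oxygen O7 and a methylene group, and that methylene holds the oxazol-2-yl ring. The whole change for this member, drawn out, is `CC(=O)/[CH:5]=[CH:2]/[CH:1]=[CH2:3].c1coc(C[CH:9]=[O:7])n1>>CC(=O)[C@@H:5]1[CH:2]=[CH:1][CH2:3][C@@H:9](Cc2ncco2)[O:7]1`.

Read that drawing as a ring closure. Two bonds form, C3-C9 and C5-O7. C9-O7 drops to a single bond. In the diene, C3-C1 drops to a single bond, C2-C5 drops to a single bond, and C1-C2 rises to a double bond. The product is `CC(=O)[C@@H:5]1[CH:2]=[CH:1][CH2:3][C@@H:9](Cc2ncco2)[O:7]1`, a six-membered ring made of O7, C5, C2, C1, C3 and C9, with the acetyl group on C5 and the side arm on C9. In each member the reacting atoms form a ring of six atoms at the transition state.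

The diene stays the same throughout, and so does the bond-making pattern. Every change is made on the carbon next to C9, and nothing new is attached to C3, C5 or O7. The 2-furyl member uses `[O:7]=[CH:9]Cc1ccco1`, with a furan ring on that methylene where the oxazole ring stood. The difluoromethyl member uses `[O:7]=[CH:9]CC(F)F`, in which the methylene next to C9 carries a difluoromethyl group. The fluoro member uses `[O:7]=[CH:9]CF`, with one fluorine directly on the carbon next to C9.

As drawn, the four fall into two pairs. The oxazol-2-yl and 2-furyl members hang a five-membered ring from the carbon next to C9. Both rings are joined through the ring carbon beside the ring oxygen, and the oxazole ring also has a ring nitrogen that the furan ring lacks. The difluoromethyl and fluoro members carry fluorine instead. The fluoro member has its one fluorine on the carbon next to C9, while the difluoromethyl member has two fluorines on the carbon beyond it.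

Anyone handed these drawings would try to rank the four aldehydes, and a forecaster did just that. The forecaster reasoned that the attack of C3 on C9 would decide the barrier, and that the C5-O7 bond would trail it. The forecaster argued that any group pulling electron density away from C9 should lower the barrier. The forecaster judged that the fluoro member would have the lowest barrier because its fluorine would sit closest to C9. The forecaster thought that the two fluorines of the difluoromethyl member would pull less on C9 because they would sit one bond further out. The forecaster expected that the ring nitrogen of the oxazol-2-yl member would activate the aldehyde more than the furan ring would. The forecaster assumed that both rings would gain from weak contacts with the diene and the acetyl group, and that this would put the oxazol-2-yl member ahead of the difluoromethyl member. The forecaster judged that the 2-furyl member would have the least activated carbonyl and the highest barrier.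

Now to the energies. Throughout what comes next, the level is ωB97M-V/def2-TZVP//B3LYP-D3(BJ)/def2-SVP in the gas phase, the energies are given in electronic energy and a barrier is counted from the separated molecules, unless something else is named. The members are compared by their exo transition states, and the endo ones are left out.

The blind forecast that the barriers would rise in the order the fluoro member, the oxazol-2-yl member, the difluoromethyl member and the 2-furyl member does not hold: in rising order of the barrier in electronic energy above the separated molecules at ωB97M-V/def2-TZVP//B3LYP-D3(BJ)/def2-SVP in the gas phase: the oxazol-2-yl member, 22.7 kcal/mol; the 2-furyl member, 24.2 kcal/mol, and the fluoro member, 24.2 kcal/mol, and the difluoromethyl member, 24.9 kcal/mol, about the same.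

The spread across the four comes out as a range of 2.2 kcal/mol between the lowest and the highest value of the barrier in electronic energy above the separated molecules at ωB97M-V/def2-TZVP//B3LYP-D3(BJ)/def2-SVP in the gas phase in the series.

What else changes from one member to the next? Take the energy of the whole reaction. In rising order of the reaction energy in electronic energy between the separate, relaxed molecules of the two sides at ωB97M-V/def2-TZVP//B3LYP-D3(BJ)/def2-SVP in the gas phase: the fluoro member, -28.0 kcal/mol, and the oxazol-2-yl member, -27.6 kcal/mol, about the same; the 2-furyl member, -26.5 kcal/mol, and the difluoromethyl member, -26.4 kcal/mol, about the same.

Then there is the question a chemist asks of any ring closure: how far has each new bond come at the transition state? Here the bond orders are of Wiberg's kind, in the IAO basis and the charges are IAO charges, at B3LYP-D3(BJ)/def2-SVP. The transition state is central in all four members.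

Take the ring pair to begin with. C3-C9 has made 52% of its change in bond order at the transition state of the oxazol-2-yl member, and C5-O7 has made 33% of its change in bond order. At the transition state of the oxazol-2-yl member, C5-O7 is less advanced than C3-C9.

The furan ring gives its own pair of values. C3-C9 has made 51% of its change in bond order at the transition state of the 2-furyl member, and C5-O7 has made 35% of its change in bond order.

The fluorine pair comes next. C3-C9 has made 52% of its change in bond order at the transition state of the difluoromethyl member, and C5-O7 has made 33% of its change in bond order. At the transition state of the difluoromethyl member, C3-C9 is further along than C5-O7. Then the fluoro member: C3-C9 has made 50% of its change in bond order at the transition state of the fluoro member, and C5-O7 has made 31% of its change in bond order. At the transition state of the fluoro member, C5-O7 is less advanced than C3-C9.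

One last look goes to the two atoms at the outer edges of the forming ring, the oxygen of the aldehyde and the methylene end of the diene. For the ring pair, the calculation has O7 with a charge of -0.47 e at the transition state of the oxazol-2-yl member and O7 with a charge of -0.46 e at the transition state of the 2-furyl member. The fluorine pair brings O7 with a charge of -0.48 e at the transition state of the difluoromethyl member and O7 with a charge of -0.47 e at the transition state of the fluoro member. At the diene end, the ring pair shows C3 with a charge of -0.29 e at the transition state of the oxazol-2-yl member and C3 with a charge of -0.29 e at the transition state of the 2-furyl member. The fluorine pair has C3 with a charge of -0.28 e at the transition state of the difluoromethyl member and C3 with a charge of -0.27 e at the transition state of the fluoro member.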